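In the step `C[O:1][C@@:4]1(COC(F)(F)F)[N:5]=[N:7]1>>C[O:1][C:4]COC(F)(F)F.[N:5]#[N:7]`, which bonds change, what barrier does the step have in two kinds of calculation, and what allowance does that leave for a next step of its class? C4-N5 and C4-N7 have to break, and no bond forms between atoms that stand apart in the reactant. N5-N7 is drawn as a double bond in the reactant and as a triple bond in the product, while O1-C4 is drawn as a single bond on both sides. As drawn, from left to right, this step is a loss of dinitrogen from a diazirine to a carbene.

The reactant `C[O:1][C:4]1(COC(F)(F)F)[N:5]=[N:7]1` is one neutral molecule with a three-membered ring of C4, N5 and N7. C4 is the one carbon of that ring and holds four bonds: to N5, to N7, to O1 and to a methylene carbon. O1 carries a methyl group, and C4 therefore bears a methoxy group. The methylene carbon is joined to an ether oxygen, and this oxygen bears the trifluoromethyl group. N5 and N7 carry no substituent: each is bonded to C4 and to the other nitrogen. No hydrogen stands on C4, N5 or N7, and no atom bears a formal charge as drawn. The bond from C4 to the methylene carbon is drawn the same on both sides, as is every bond along the chain beyond it.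

The step ends in two molecules. One is dinitrogen `[N:5]#[N:7]`, with N5 and N7 joined to each other and to nothing else. The other is the open-chain carbene `C[O:1][C:4]COC(F)(F)F`, in which C4 bears two bonds, one to O1 and one to the methylene carbon.

Barriers from the reactant at its lowest located minimum, in electronic energy, in the gas phase, on geometries optimised at B3LYP-D3(BJ)/def2-SVP. 24.3 kcal/mol at B3LYP-D3(BJ)/def2-SVP, 26.4 kcal/mol at ωB97M-V/def2-TZVP: this step's barrier moves by +2.1 kcal/mol between the two. The class's own record, 53 steps computed alike: a median move of +1.5 kcal/mol, eight of ten from -0.2 kcal/mol to +2.6 kcal/mol: this step lies inside that span. A next step of this class computed alike: its barrier at B3LYP-D3(BJ)/def2-SVP plus the class's median, give or take 1.7 kcal/mol, is what to expect at ωB97M-V/def2-TZVP: it held in eight of ten or more of these steps. For this step the sum is 25.8 kcal/mol and the barrier at ωB97M-V/def2-TZVP 26.4 kcal/mol: 0.6 kcal/mol apart, within the allowance; with nothing added the two barriers lie 2.1 kcal/mol apart; this step is itself among the 53 steps counted.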